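How does this step run, bond by bond: `C[C@H:8]1[CH:2]=[C:1](c2c(F)c(F)c(F)c(F)c2F)[O:9]1>>C/[CH:8]=[CH:2]/[C:1](c1c(F)c(F)c(F)c(F)c1F)=[O:9]`?

Start with the bond that has to break, O9-C8. Three other bonds change order: O9-C1 rises to a double bond, C2-C8 rises to a double bond, and C1-C2 drops to a single bond. The ring of the reactant has four atoms, one oxygen and three carbons. Around it, C8 carries a methyl group and a hydrogen, C2 carries a hydrogen, and C1 carries the pentafluorophenyl group. As drawn, from left to right, this step is a four-electron ring opening of a 2H-oxete.

That leaves a few questions to work through. How far has O9-C8 stretched at the transition state? How far have the other three bonds come by then? Does O9 take up electrons as its bond to C8 opens? And how high is the climb?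

Take the stretch of the ring bond. The computed path carries it from an O9-C8 distance of 1.48 Å at the reactant end of the path to an O9-C8 distance of 1.97 Å at the transition state.

Bond orders are Wiberg bond orders in the IAO basis and charges are IAO charges, at B3LYP-D3(BJ)/def2-SVP. The breaking bond has an O9-C8 bond order of 0.51 at the transition state, and O9-C8 has covered 47% of the way to its product bond order. Among the bonds that change order, the calculation finds an O9-C1 bond order of 1.33 and a C2-C8 bond order of 1.24. The third of them stands at a C1-C2 bond order of 1.46. The saddle point is central, and the path has a single stage.

Now look at the two ends of the breaking bond. The oxygen end has a charge of -0.38 e on O9 at the reactant end of the path and a charge of -0.44 e on O9 at the transition state. The carbon end has a charge of 0.13 e on C8 at the reactant end of the path and a charge of 0.11 e on C8 at the transition state.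

That brings us to the energy. What follows is electronic energy at ωB97M-V/def2-TZVP on geometries from B3LYP-D3(BJ)/def2-SVP in the gas phase wherever nothing else is named, with each barrier counted from the reactant at its lowest located minimum. Reaching the saddle point costs a 26.1 kcal/mol barrier in electronic energy above the reactant at its lowest located minimum at ωB97M-V/def2-TZVP//B3LYP-D3(BJ)/def2-SVP in the gas phase. The step ends with a -21.8 kcal/mol reaction energy in electronic energy between the separate, relaxed molecules of the two sides at ωB97M-V/def2-TZVP//B3LYP-D3(BJ)/def2-SVP in the gas phase.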